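How far does the barrier of this triazine and alkyne step move between two kinds of calculation, and what do I allow for on a next step of its class?

Start with the groups around the reacting atoms in `C[c:4]1nc[cH:1][n:3][n:8]1.CS[C:5]#[C:9]C>>CS[c:5]1[c:4](C)nc[cH:1][c:9]1C.[N:3]#[N:8]`. In the ring, C4 bears a methyl group and stands between N8 and the third ring nitrogen, while C1 bears hydrogen and stands between N3 and a ring carbon that also bears hydrogen. On the alkyne, C5 bears a methylthio group and C9 bears a methyl group. As drawn, from left to right, this step is a Diels-Alder reaction of a triazine or pyridazine with an alkyne in which dinitrogen leaves in the same kinetic step. From the saddle point the path followed at this level leads down to the aromatic ring and dinitrogen and passes the bicyclic adduct's geometry without stopping at a minimum.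

Now the bonds. C4 and C1 are the ring carbons that flank the neighbouring nitrogens N8 and N3 in `C[c:4]1nc[cH:1][n:3][n:8]1`, and C5 and C9 are the two ends of the triple bond in `C[C:9]#[C:5]SC`. The C4-C5 bond forms and the C1-C9 bond forms. C4-N8 breaks and N3-C1 breaks, and N3 and N8 leave as `N#N`. The new six-membered ring of the pyridine `CS[c:5]1[c:9](C)[cH:1]cn[c:4]1C` holds C4, C5, C9 and C1 in a row, bearing methyl, methylthio, methyl and hydrogen in turn.

Gas phase, electronic energies, barriers from the separated molecules; the geometries come from B3LYP-D3(BJ)/def2-SVP. Between M06-2X/def2-TZVP and ωB97M-V/def2-TZVP this step's barrier moves by -0.4 kcal/mol: from 26.9 kcal/mol to 26.5 kcal/mol. Computed alike, 296 steps of its class show a median move of -0.5 kcal/mol; eight of ten of those steps lie between -1.0 kcal/mol and -0.1 kcal/mol: this step lies inside that span. In the median the class hardly moves, by -0.5 kcal/mol: what matters is the allowance; the class's median added to the barrier at M06-2X/def2-TZVP estimates the barrier at ωB97M-V/def2-TZVP for a next step computed alike, 0.5 kcal/mol being the allowance: among the steps counted the allowance covered eight of ten or more. If nothing is added, this step's barrier at M06-2X/def2-TZVP is 0.4 kcal/mol off the one at ωB97M-V/def2-TZVP; the sum comes to 26.4 kcal/mol with the median, 0.1 kcal/mol away: within the allowance. This step belongs to the 296 steps counted.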